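`Fc1ccccc1[C:3]#[N+:1][S-:6].OC[C:5]#[CH:7]`

The bonds to be made are C3-C7 and S6-C5, in the reaction `Fc1ccccc1[C:3]#[N+:1][S-:6].OC[C:5]#[CH:7]>>OC[c:5]1[s:6][n:1][c:3](-c2ccccc2F)[cH:7]1`. No bond between two heavy atoms is lost in the drawing: each pair bonded on the left stays bonded on the right. In `Fc1ccccc1[C:3]#[N+:1][S-:6]` the atom C3 carries the fluorinated phenyl ring and is triply bonded to N1, which bears the formal positive charge, while the formal negative charge stands on the terminal S6. In `[CH:7]#[C:5]CO` a triple bond joins C5 and C7; C5 carries the hydroxymethyl group and C7 carries a hydrogen. The atoms C3, N1 and S6 form one chain and C5 and C7 another, so joining the two chains at both ends closes a ring. The drawn product `OC[c:5]1[cH:7][c:3](-c2ccccc2F)[n:1][s:6]1` has a five-membered ring. Going round it from sulfur, the atoms are S6, N1, C3, C7 and C5; the fluorinated phenyl ring stays on C3 and the hydroxymethyl group on C5.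

The step drawn here, read from left to right, is a 1,3-dipolar cycloaddition of a nitrile sulfide to an alkyne.

Two matters are left open by the drawing: the height of the climb and the place of the transition state on the path. The level is B3LYP-D3(BJ)/def2-SVP in the gas phase and the energies are given in electronic energy, unless something else is named; a barrier is counted from the complex of the two partners. The bond orders are of Wiberg's kind, in the IAO basis and the charges are IAO charges.

How high is the climb from the complex of the two partners? The calculation gives a barrier of 11.3 kcal/mol in electronic energy above the complex of the two partners at B3LYP-D3(BJ)/def2-SVP in the gas phase, with a barrier of 13.6 kcal/mol in electronic energy above the complex of the two partners at ωB97M-V/def2-TZVP//B3LYP-D3(BJ)/def2-SVP in the gas phase beside it. Where does the transition state lie on the path? The transition state lies at 22% of the stretch of the path in which the bonds change. How much of their change in bond order have the two forming bonds made at that saddle point? The two forming bonds have made 18% of their change in bond order at the transition state, on average: by that measure (under 40% early, over 60% late) it is early; where it lies on the way, in per cent of the stretch, is another measure. Along the path the bonds change in one stage.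

The atoms to look at along the way are C3 with C7 and S6 with C5: at 49% of the stretch of the path in which the bonds change the electronic energy at B3LYP-D3(BJ)/def2-SVP in the gas phase is 4.3 kcal/mol below the complex of the two partners, with C3-C7 at 1.81 Å (bond order 0.76), S6-C5 at 2.54 Å (0.59). The same two pairs of atoms, C3 with C7 and S6 with C5, are then read once more: at 99% of that stretch the energy is -59.7 kcal/mol, with C3-C7 at 1.47 Å (bond order 1.18), S6-C5 at 1.86 Å (1.09).

At 99% of that stretch the path is not yet at its end: the energy there lies 13.7 kcal/mol above the minimum at the product end of the path. The step has a reaction energy in electronic energy between the minima at the two ends of the path at B3LYP-D3(BJ)/def2-SVP in the gas phase that comes to -73.4 kcal/mol. B3LYP-D3(BJ)/def2-SVP puts this step's reaction energy too high: on the same geometries ωB97M-V/def2-TZVP gives -81.4 kcal/mol.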